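A: Take the step as drawn: `c1cc[c:2]([N+:8]#[C-:6])c(C2OCCO2)c1>>c1cc[c:2]([C:6]#[N:8])c(C2OCCO2)c1`. The aryl carbon C2 carries N8, and N8 carries the terminal C6. As drawn on the left, N8 has a formal positive charge and C6 a formal negative charge.

B: What sits next to those atoms?

A: The ring carbon beside C2 bears a dioxolane ring, joined through its acetal carbon. The terminal carbon-nitrogen unit is drawn with a triple bond on both sides of the arrow.

B: And which bonds have to change?

A: C2-C6 forms and C2-N8 breaks.

A: The step drawn here, read from left to right, is a rearrangement of an isocyanide to a nitrile.

B: Before we go on, how are the bonds described?

A: For the bonds and atoms, bond orders are Wiberg bond orders in the IAO basis and charges are IAO charges, at B3LYP-D3(BJ)/def2-SVP.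

B: What would one expect from the structures alone?

A: The forecaster pictured C2 bridging N8 and C6 at the transition state. It reasoned that the migrating group would have to pass over that bridge while the carbon-nitrogen bond stayed triple. The forecaster expected an aryl carbon to migrate more easily than a saturated alkyl carbon, and it expected the ortho acetal to shift the barrier only slightly.

B: And the two bonds at that point?

A: The forecaster expected C2-C6 to be still long. It expected C2-N8 to have stretched from its normal value. The forecaster argued that C2-C6 would have advanced little, and that C2-N8 would have lost a larger share of its bond order. It concluded that C2-N8 would be further along than C2-C6.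

B: So what does the saddle point look like?

A: The optimised structure has 1.64 Å for C2-C6 and 1.78 Å for C2-N8 at the transition state. The forecast of 1.85 Å for C2-C6 is 0.21 Å longer than the calculated value. The forecast of 1.75 Å for C2-N8 is 0.03 Å shorter than the calculated value and counts as a hit.

B: What are the reference points at the two ends?

A: The path has C2-N8 at 1.38 Å at the reactant end of the path and C2-C6 at 1.44 Å at the product end of the path.

B: How far has each bond come?

A: The saddle point carries a bond order of 0.68 for C2-C6 at the transition state and a bond order of 0.45 for C2-N8. C2-C6 stands at 62% of its change in bond order, and C2-N8 stands at 59% of its change in bond order. The calculation also has a synchronicity of 0.98 at the transition state. The blind forecast that C2-N8 would be further along than C2-C6 at the transition state stays open: the calculation does not settle it.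

B: Where does that put the saddle point on the path?

A: The saddle point is late, and the path has a single stage.

B: What happens to the charge on N8 on the way there?

A: The calculation has -0.10 e on N8 at the reactant end of the path and -0.19 e on N8 at the transition state.

B: How high is the climb?

A: Energies are given in free energy (harmonic, 1 M) at ωB97M-V/def2-TZVP//B3LYP-D3(BJ)/def2-SVP in the gas phase, unless something else is named, and a barrier is counted from the minimum at the reactant end of the path. The climb comes out as a 36.0 kcal/mol barrier in free energy (harmonic, 1 M) above the minimum at the reactant end of the path at ωB97M-V/def2-TZVP//B3LYP-D3(BJ)/def2-SVP in the gas phase. The blind forecast of 38.0 kcal/mol for the barrier in free energy (harmonic, 1 M) above the minimum at the reactant end of the path at ωB97M-V/def2-TZVP//B3LYP-D3(BJ)/def2-SVP in the gas phase lies 2.0 kcal/mol over the calculated value and counts as a hit.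

B: And where does the step end?

A: The step closes with a -19.4 kcal/mol reaction energy in free energy (harmonic, 1 M) between the minima at the two ends of the path at ωB97M-V/def2-TZVP//B3LYP-D3(BJ)/def2-SVP in the gas phase.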